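`O=c1c(/[CH:4]=[N:3]/c2ccc(F)cc2)coc2ccc([N+](=O)[O-])cc12.O=[C:7]([C@@H]1CCC[N:11]1[C:6]1=[CH:5]COCC1)[OH:9]`

Question: how high is the barrier of the step drawn below, and where does H9 stand between N3 and O9 at the transition state? A neural network potential, OrbMol v2, did the calculation.

Answer: the forecaster could see the structures, the bonds that change, the level and the medium, and it could see no number of the calculation. The structures it saw are these: `O=c1c(/[CH:4]=[N:3]/c2ccc(F)cc2)coc2ccc([N+](=O)[O-])cc12.O=[C:7]([C@@H]1CCC[N:11]1[C:6]1=[CH:5]COCC1)[OH:9]>>O=c1c([C@@H:4]([NH:3]c2ccc(F)cc2)[C@@H:5]2COCC/[C:6]2=[N+:11]2/CCC[C@H]2[C:7](=O)[O-:9])coc2ccc([N+](=O)[O-])cc12`. In kind, the step is an addition of a proline enamine to an imine.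

In the reactants, C4 and N3 are joined by a double bond, and C5 and C6 by another. N11 sits on C6, and H9 sits on O9 of the carboxylic acid group at C7. N3 bears a fluorophenyl group, and the ring on C4 carries a nitro group on its benzo part. The second reactant holds a six-membered ring with one oxygen and a five-membered ring with one nitrogen. In the product, C4-C5 is a new bond, N3-H9 is a new bond, and H9-O9 is lost. Two bonds form and one breaks. C6-C5 drops to a single bond, C4-N3 drops to a single bond, and N11-C6 rises to a double bond, so N11 bears a positive formal charge and O9 a negative one.

The forecaster reasoned that the imine would be strongly activated. It argued that the nitro-bearing ring would drain electron density from C4. The fluorophenyl group should stabilise developing negative charge on N3. The forecaster judged C5 a reasonably nucleophilic carbon. Charge separation should cost energy. The forecaster expected the moving proton to relieve that cost. It also assumed that the carboxylate would stay close to the iminium unit. The forecaster inferred a figure for the barrier from these points.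

For the proton, the forecaster reasoned that N3 would be a much stronger base than a carbonyl oxygen. It thought that N3 would gain basicity as C4 pyramidalised and electron density flowed in from the enamine. The proton should sit between the two atoms at the saddle point, slightly closer to N3 than to O9. The H9-O9 bond should be clearly stretched there, and the N3-H9 bond should be partly formed.

The energies come next. The measure is electronic energy in the gas phase, the zero the complex of the two partners, unless said otherwise. For this step the calculation arrives at a barrier that comes to 16.7 kcal/mol. Only one starting conformer was followed. The blind forecast of 11.0 kcal/mol for the barrier turned out 5.7 kcal/mol too low. The same calculation assigns the step a reaction energy that comes to 0.4 kcal/mol between the minima at the two ends of the path. The energy of the saddle point was lowered by three tenths of a kcal/mol, a correction fitted to DFT for this class.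

Now the bonds. GFN2-xTB supplied the Wiberg bond orders. The bond between the two reactants is C4-C5, and the product has C4-C5 at 1.59 Å at the product end of the path. The transition state has C4-C5 at 2.28 Å at the transition state and C4-C5 with a bond order of 0.29. Around C6, this structure shows C6-C5 with a bond order of 1.40 and N11-C6 with a bond order of 1.35. On the imine and the acid group, it shows C4-N3 with a bond order of 1.37 and O9-C7 with a bond order of 1.39.

Now the proton, on the oxygen side. The reactant has H9-O9 at 0.99 Å at the reactant end of the path. The transition state shows H9-O9 with a bond order of 0.09 at the transition state and H9-O9 at 1.65 Å. The forecast of 1.28 Å for H9-O9 turned out 0.37 Å too short.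

On the nitrogen side, the product has N3-H9 at 1.02 Å at the product end of the path. The transition state shows N3-H9 with a bond order of 0.81 at the transition state and N3-H9 at 1.05 Å. The forecast of 1.24 Å for N3-H9 turned out 0.19 Å too long. The potential learned from ωB97M-V/def2-TZVPD.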